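`Fc1ccccc1[C:8]([CH:2]=[C:6]=[O:1])=[O:4].C[C:7]#[CH:10]>>C[c:7]1[o:4][c:8](-c2ccccc2F)[cH:2][c:6](=[O:1])[cH:10]1`

`Fc1ccccc1[C:8]([CH:2]=[C:6]=[O:1])=[O:4].CO[C:7]#[CH:10]>>CO[c:7]1[o:4][c:8](-c2ccccc2F)[cH:2][c:6](=[O:1])[cH:10]1`

Taken from left to right as drawn, the one reaction is a [4+2] cycloaddition of an alpha-oxoketene with an alkyne to a 4H-pyran-4-one and so is the other.

Both members start from the same alpha-oxoketene. In the methyl member and the methoxy member alike, the left-hand side holds two molecules. One is the alpha-oxoketene: C8 carries the fluorinated benzene ring, the carbonyl oxygen O4 and C2, and C2 is joined to the ketene carbon C6 with its oxygen O1. The other is a terminal alkyne, with C7 triple-bonded to C10 and a hydrogen on C10. The right-hand side holds one molecule, a six-membered ring of O4, C7, C10, C6, C2 and C8, with O1 as a carbonyl oxygen on C6. Two new bonds close that ring: O4-C7 forms and C6-C10 forms. No link between two atoms is gone. O4-C8 drops to a single bond, C2-C6 drops to a single bond, and C8-C2 rises to a double bond. C7-C10 is triple on the left and double on the right.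

The one group that is changed stands on C7: a methyl group in the methyl member, and a methoxy group, joined through its oxygen, in the methoxy member. On the left-hand side it sits on the alkyne carbon C7. On the right-hand side it sits on the ring carbon C7, next to the ring oxygen O4. The group sits on an atom whose bonds change, and C10, the carbon of the other new bond, is that atom's neighbour.

Reaction energies are ranked with their signs, the more negative being the lower, and not ranked at 1.0 kcal/mol or less apart; gas phase and electronic energy are common to the four reaction energies; for both members the reaction energy is taken between the separate, relaxed molecules of the two sides, right-hand side less left-hand side; at neither level is a structure relaxed again: reactants and products stand as optimised at B3LYP-D3(BJ)/def2-SVP.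

Taken at B3LYP-D3(BJ)/def2-SVP, the reaction energy is -62.6 kcal/mol in the methyl member's case and -74.9 kcal/mol in the methoxy member's, so that the methoxy member lies 12.3 kcal/mol lower.

For the reaction energy at B3LYP-D3(BJ)/def2-TZVP the calculation returns -55.6 kcal/mol for the methyl member and -67.9 kcal/mol for the methoxy member: a difference of 12.3 kcal/mol, and the methoxy member lies lower.

Subtracting the methyl member's reaction energy from the methoxy member's gives the energy of a formal exchange: the methoxy member's reaction forwards, the methyl member's backwards.

On going from B3LYP-D3(BJ)/def2-SVP to B3LYP-D3(BJ)/def2-TZVP the reaction energy of the methyl member shifts by +7.0 kcal/mol, the one of the methoxy member by +7.0 kcal/mol: the difference stays at -12.3 kcal/mol, the same to the tenth.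

Within the class (333 counted pairs from 229 reactions), one reaction energy shifts by 7.8 kcal/mol and a pair's difference by 0.3 kcal/mol (median sizes); in eight pairs out of ten the difference changes by 0.7 kcal/mol at most; 217 pairs can be ranked at B3LYP-D3(BJ)/def2-SVP, and at B3LYP-D3(BJ)/def2-TZVP the ranking is unchanged in 210, reversed in none and lost, as too close, in 7; that count includes this pair.

For a pair of the class that was not counted, carry the difference at B3LYP-D3(BJ)/def2-SVP over unchanged; eight times out of ten the difference at B3LYP-D3(BJ)/def2-TZVP lies within 0.7 kcal/mol of that; in 210 of the 217 ranked pairs the lower member stays the same; single reaction energies are shifted at least twice as much, 7.8 kcal/mol against 0.3 kcal/mol in the median; what is measured is the change of level, not the error of either level.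

The rule holds exactly here: the difference is the same to the tenth at both settings; the methoxy member stays the lower member, at B3LYP-D3(BJ)/def2-SVP and at B3LYP-D3(BJ)/def2-TZVP.

How often such an estimate holds was counted on some computed cases of the class; for further cases it may hold less often.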